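Trust only what the drawing shows, and begin at the reactant end of the path, where every bond stands as drawn: `c1ccc([NH2+:1][BH3-:3])cc1.O=[C:9]=[O:7]>>c1ccc([NH:1][BH2:3])cc1.O=[CH:9][OH:7]`. As drawn, from left to right, this step is a transfer of two hydrogens from an amine borane to carbon dioxide.

Read the left side atom by atom. In `[BH3-:3][NH2+:1]c1ccccc1`, N1 carries the phenyl ring, H1 and B3, with a formal positive charge on N1 and a formal negative charge on B3. B3 carries H3 and two other hydrogens. In `O=[C:9]=[O:7]`, C9 is the central carbon and O7 one of its two oxygens. Now the right side. In `[BH2:3][NH:1]c1ccccc1`, N1 carries the ring, B3 and one hydrogen, B3 carries two hydrogens, and neither atom bears a formal charge. In `O=[CH:9][OH:7]`, the former H3 stands on C9 and the former H1 on O7. So two bonds form, H1-O7 and H3-C9, and two break, H1-N1 and B3-H3. As drawn, C9-O7 drops to a single bond. What the drawing leaves open is their timing, the height of the climb and the place of its top.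

A sceptic wants the terms fixed ahead of any figure. What follows is electronic energy at B3LYP-D3(BJ)/def2-SVP in the gas phase wherever nothing else is named, with each barrier counted from the complex of the two partners. The bond orders are of Wiberg's kind, in the IAO basis and the charges are IAO charges.

How long are the four bonds at a point on the climb, and what does that point cost? At 24% of the stretch of the path in which the bonds change the electronic energy at B3LYP-D3(BJ)/def2-SVP in the gas phase is 15.3 kcal/mol above the complex of the two partners, with H1-O7 at 1.58 Å (bond order 0.13), H3-C9 at 1.62 Å (0.19), H1-N1 at 1.04 Å (0.75), B3-H3 at 1.26 Å (0.75).

Next comes the top of the path. Where does the transition state lie? The transition state lies at 44% of the stretch of the path in which the bonds change. Judged by how far the bond changes have come, the transition state is central. How high is it? The climb comes out as a barrier in electronic energy above the complex of the two partners at B3LYP-D3(BJ)/def2-SVP in the gas phase that comes to 21.4 kcal/mol. Beside it stands a barrier in electronic energy above the complex of the two partners at ωB97M-V/def2-TZVP//B3LYP-D3(BJ)/def2-SVP in the gas phase that comes to 26.9 kcal/mol.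

H1 is the atom passed from N1 to O7. Does the bond it leaves change in step with the bond it enters? Along the path H1-N1 and H1-O7 change together. H1-N1 reaches half of its change at 45% of the stretch of the path in which the bonds change, and H1-O7 reaches half of its change at 45% of that stretch.

H3 is the atom passed from B3 to C9. How do its two bonds stand at the transition state? At the transition state, B3-H3 and H3-C9 are about equally far along. And the two bonds that break, B3-H3 against H1-N1? At the transition state, B3-H3 is further along than H1-N1. And H1-N1 against the new bond H3-C9? At the transition state, H1-N1 is less advanced than H3-C9. The path runs in one stage.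

Beyond the top, what is left of H1-N1 and B3-H3? At 98% of the stretch of the path in which the bonds change the electronic energy at B3LYP-D3(BJ)/def2-SVP in the gas phase is 5.7 kcal/mol above the complex of the two partners, with H1-O7 at 0.98 Å (bond order 0.78), H3-C9 at 1.12 Å (0.85), H1-N1 at 1.93 Å (0.06), B3-H3 at 2.01 Å (0.06). The point at 98% of that stretch is not the path's end: its energy stands 6.5 kcal/mol above the minimum at the product end of the path. The calculation gives a reaction energy in electronic energy between the minima at the two ends of the path at B3LYP-D3(BJ)/def2-SVP in the gas phase that comes to -0.8 kcal/mol.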